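The bonds to make in `COC(=O)C[N+:4](=[CH2:6])[O-:7].Fc1ccc([C:1]#[CH:2])cc1>>COC(=O)C[N:4]1[CH2:6][C:1](c2ccc(F)cc2)=[CH:2][O:7]1` are C6-C1 and O7-C2. No bond breaks as drawn. C6 and O7 are both bonded to N4, and C1 and C2 are neighbours, so closing these two bonds gives a five-membered ring of N4, C6, C1, C2 and O7. C6-N4 drops to a single bond. C1-C2 drops to a double bond. The fluorinated aryl group stands on C1, C2 carries its hydrogen, and the ester side chain stays on N4. As drawn, from left to right, this step is a 1,3-dipolar cycloaddition of a nitrone to an alkyne.

Between these structures lies a saddle point, and the reacting atoms form a ring of five atoms there. That saddle point and the minima on both sides were optimised at B3LYP-D3(BJ)/def2-SVP. Every other level I use is a single point on those structures. Two questions are open. How high is the barrier? How far does that number differ from one level to the next?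

I start with the level of the structures. What follows is electronic energy at B3LYP-D3(BJ)/def2-SVP in the gas phase, with each barrier counted from the separated molecules, wherever nothing else is named. The calculation gives a 6.1 kcal/mol barrier at B3LYP-D3(BJ)/def2-SVP in the gas phase, in electronic energy, above the separated molecules. And what does the whole step come to? For that I take a reaction energy of -54.2 kcal/mol at B3LYP-D3(BJ)/def2-SVP in the gas phase, in electronic energy, between the separate, relaxed molecules of the two sides.

Now I go through the other levels, one functional after another. I begin with the level whose name stands beside the geometry's own, B3LYP/def2-SVP. I get a 16.5 kcal/mol barrier at B3LYP/def2-SVP//B3LYP-D3(BJ)/def2-SVP in the gas phase, in electronic energy, above the separated molecules. The step carries a reaction energy of -44.1 kcal/mol at B3LYP/def2-SVP//B3LYP-D3(BJ)/def2-SVP in the gas phase, in electronic energy, between the separate, relaxed molecules of the two sides. In electronic energy in the gas phase, the change from B3LYP-D3(BJ)/def2-SVP to B3LYP/def2-SVP//B3LYP-D3(BJ)/def2-SVP raises the barrier, counted from the separated molecules, by 10.4 kcal/mol.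

I keep that functional and swap the basis set. Out comes a 15.4 kcal/mol barrier at B3LYP/6-31G(d)//B3LYP-D3(BJ)/def2-SVP in the gas phase, in electronic energy, above the separated molecules. Beside it stands a reaction energy of -46.6 kcal/mol at B3LYP/6-31G(d)//B3LYP-D3(BJ)/def2-SVP in the gas phase, in electronic energy, between the separate, relaxed molecules of the two sides. In electronic energy in the gas phase, the change from B3LYP-D3(BJ)/def2-SVP to B3LYP/6-31G(d)//B3LYP-D3(BJ)/def2-SVP raises the barrier, counted from the separated molecules, by 9.3 kcal/mol.

Now I keep that basis set and swap the functional. This time I have a 7.5 kcal/mol barrier at M06-2X/6-31G(d)//B3LYP-D3(BJ)/def2-SVP in the gas phase, in electronic energy, above the separated molecules. The step comes to a reaction energy of -60.0 kcal/mol at M06-2X/6-31G(d)//B3LYP-D3(BJ)/def2-SVP in the gas phase, in electronic energy, between the separate, relaxed molecules of the two sides. In electronic energy in the gas phase, the change from B3LYP-D3(BJ)/def2-SVP to M06-2X/6-31G(d)//B3LYP-D3(BJ)/def2-SVP raises the barrier, counted from the separated molecules, by 1.4 kcal/mol.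

One functional remains, with two basis sets. I take the Pople-style name. There I find a 12.2 kcal/mol barrier at ωB97X-D/6-311+G(d,p)//B3LYP-D3(BJ)/def2-SVP in the gas phase, in electronic energy, above the separated molecules. With it goes a reaction energy of -51.9 kcal/mol at ωB97X-D/6-311+G(d,p)//B3LYP-D3(BJ)/def2-SVP in the gas phase, in electronic energy, between the separate, relaxed molecules of the two sides. In electronic energy in the gas phase, the change from B3LYP-D3(BJ)/def2-SVP to ωB97X-D/6-311+G(d,p)//B3LYP-D3(BJ)/def2-SVP raises the barrier, counted from the separated molecules, by 6.1 kcal/mol.

Last comes the second of the two. I note a 14.1 kcal/mol barrier at ωB97X-D/def2-TZVP//B3LYP-D3(BJ)/def2-SVP in the gas phase, in electronic energy, above the separated molecules. The step stands at a reaction energy of -50.9 kcal/mol at ωB97X-D/def2-TZVP//B3LYP-D3(BJ)/def2-SVP in the gas phase, in electronic energy, between the separate, relaxed molecules of the two sides. In electronic energy in the gas phase, the change from B3LYP-D3(BJ)/def2-SVP to ωB97X-D/def2-TZVP//B3LYP-D3(BJ)/def2-SVP raises the barrier, counted from the separated molecules, by 8.0 kcal/mol.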